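How close did a forecast made from the bare structures come to the calculation for this step?

Let us go through it slowly. The forecaster could see the structures, the bonds that change, the level of theory, the medium and what was asked. It could see no number of the calculation: no energy, no length, no bond order. We start where it started, with the drawing: `[CH2:3]=[O+:4][O-:2].CC(=O)[C:7](C)=[CH2:6]>>CC(=O)[C@@:7]1(C)[O:2][O:4][CH2:3][CH2:6]1`. The step drawn here, read from left to right, is a 1,3-dipolar cycloaddition of a carbonyl oxide to an alkene. Partner A is `[CH2:3]=[O+:4][O-:2]`, which bears O2, C3 and O4, and partner B is `[CH2:6]=[C:7](C)C(C)=O`, which bears C6 and C7.

Read the drawing atom by atom. On the left, C3 is double-bonded to O4, and O4 carries the formal positive charge while O2 carries the formal negative one. C6 is a terminal methylene, double-bonded to C7, and C7 bears a methyl group and an acetyl group. Two bonds form, C3-C6 and O2-C7. C3-O4 drops to a single bond, and C6-C7 drops to a single bond. The product is a five-membered ring with two oxygens side by side.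

Here is how the forecaster reasoned. It reasoned that C6 would be the electron-poor end of the double bond. The forecaster expected the carbon end of the dipole to reach toward C6 first. The forecaster judged that O2-C7 would lag at the substituted carbon C7. It expected C3-C6 to be the shorter of the two forming bonds at the transition state. Both bonds should still be long there, and the ring should be far from closed. The forecaster concluded that the transition state would lie early on the path. For the energy, the forecaster thought that a carbonyl oxide would add with a small electronic barrier. It reasoned that the main free-energy cost would come from bringing two molecules together. It expected a further penalty from the substituted C7. The forecaster inferred a barrier in free energy from those two costs.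

Now to the calculation, beginning with the saddle point itself. The saddle point found has a single imaginary frequency of 71i cm-1. Within that mode, of the stretching of the two forming bonds in the imaginary mode, C3-C6 makes up 89%.

At the carbon end of the dipole, the optimised structure has C3-C6 measuring 3.23 Å at the transition state. The forecast of 2.12 Å for C3-C6 is 1.11 Å shorter than the calculated value. At the oxygen end, the computed geometry shows O2-C7 measuring 2.93 Å. The forecast of 2.42 Å for O2-C7 is 0.51 Å shorter than the calculated value. The forecast that C3-C6 would be the shorter of the two forming bonds does not hold: it is the longer. For scale, the calculation has C3-C6 measuring 1.54 Å at the product end of the path and O2-C7 measuring 1.43 Å.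

Lengths are one measure of a bond, and bond orders are another. By bond order is meant the Wiberg bond order in the IAO basis, by charge the IAO charge, at B3LYP-D3(BJ)/def2-SVP. The two new bonds carry a C3-C6 bond order of 0.02 at the transition state and an O2-C7 bond order of 0.01. Inside the two partners one finds a C3-O4 bond order of 1.57 and a C6-C7 bond order of 1.85. In terms of progress, C3-C6 has made 2% of its change in bond order, and O2-C7 has made 1% of its change in bond order. On average the two forming bonds stand at 2% of their change in bond order. On the position of the saddle point along the path, the blind forecast that the transition state would be early holds: the transition state is early.

Now we can turn to the energies. Energies are given in free energy (low modes after Grimme, 1 M) at ωB97M-V/def2-TZVP//B3LYP-D3(BJ)/def2-SVP in the gas phase, unless something else is named, and a barrier is counted from the separated molecules. Start with the reshaping of the two molecules: the electronic distortion energy of partner A at B3LYP-D3(BJ)/def2-SVP in the gas phase, 0.2 kcal/mol, is smaller than that of partner B, 2.0 kcal/mol. Against that reshaping stands an electronic interaction energy of -11.2 kcal/mol between the two distorted partners at the transition state at B3LYP-D3(BJ)/def2-SVP in the gas phase. On the orbital side, the gap from the HOMO of partner A to the LUMO of partner B at B3LYP-D3(BJ)/def2-SVP, 5.2 eV, is larger than the gap from the HOMO of partner B to the LUMO of partner A at B3LYP-D3(BJ)/def2-SVP, 4.3 eV. For the step as a whole, the calculation has a reaction energy of -56.5 kcal/mol in free energy (low modes after Grimme, 1 M) between the separate, relaxed molecules of the two sides at ωB97M-V/def2-TZVP//B3LYP-D3(BJ)/def2-SVP in the gas phase. The climb itself comes out as a 3.5 kcal/mol barrier in free energy (low modes after Grimme, 1 M) above the separated molecules at ωB97M-V/def2-TZVP//B3LYP-D3(BJ)/def2-SVP in the gas phase. The blind forecast of 16.0 kcal/mol for the barrier in free energy (low modes after Grimme, 1 M) above the separated molecules at ωB97M-V/def2-TZVP//B3LYP-D3(BJ)/def2-SVP in the gas phase lies 12.5 kcal/mol over the calculated value.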